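One reactant, `CC[N+:6](=[CH2:1])[O-:9]`, carries an ethyl group on N6; that nitrogen is double-bonded to the methylene carbon C1 and singly bonded to O9, with a formal positive charge on N6 and a formal negative charge on O9. The other reactant, `N#CC[N:7]=[CH2:5]`, has the methylene carbon C5 double-bonded to N7, and N7 carries the cyanomethyl group, whose cyano group is joined to N7 through one methylene carbon. The two combine to `CC[N:6]1[CH2:1][N:7](CC#N)[CH2:5][O:9]1`, a ring of five atoms that runs N6, C1, N7, C5, O9 and back to N6. The ethyl group stays on N6 and the cyanomethyl group on N7, and the cyano group is drawn unchanged. The step drawn here, read from left to right, is a 1,3-dipolar cycloaddition of a nitrone to an imine. Two bonds form: C1-N7 links the methylene end of one reactant to the nitrogen of the other, and O9-C5 links the oxygen to the remaining methylene carbon. C1-N6 and N7-C5 each drop to a single bond, and the drawn ring carries no formal charge. In the ring, C1 stands between N6 and N7, and C5 between N7 and O9.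

For the energies along the path, barriers are counted from the complex of the two partners; unless something else is named they are given in electronic energy, in the gas phase, at B3LYP-D3(BJ)/def2-SVP. Bond orders are Wiberg bond orders in the IAO basis. The path runs in one stage. The transition state on this path is exo, with the reacting atoms in a ring of five. The atoms to look at are C1 with N7 and O9 with C5. 27% into the stretch of the path in which the bonds change, the electronic energy at B3LYP-D3(BJ)/def2-SVP in the gas phase stands at 10.5 kcal/mol above the complex of the two partners; C1-N7 is 2.45 Å long (bond order 0.12), O9-C5 is 2.22 Å long (0.18). Where along this stretch does the transition state lie? The transition state comes at 57% of the stretch of the path in which the bonds change. How far have the bond changes come at that point? Judged by how far the bond changes have come at the transition state, 44% on average (under 40% early, over 60% late), the transition state is central; the per cent of the stretch says where it lies on the way, which is another measure. How high does the saddle point stand? The calculation arrives at a barrier in electronic energy above the complex of the two partners at B3LYP-D3(BJ)/def2-SVP in the gas phase that comes to 17.1 kcal/mol. Beside it stands a barrier in electronic energy above the complex of the two partners at ωB97M-V/def2-TZVP//B3LYP-D3(BJ)/def2-SVP in the gas phase that comes to 17.6 kcal/mol.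

Beyond the saddle point the atom pairs C1 with N7 and O9 with C5 are again the ones to read. 97% into the stretch of the path in which the bonds change, the electronic energy at B3LYP-D3(BJ)/def2-SVP in the gas phase stands at 7.3 kcal/mol below the complex of the two partners; C1-N7 is 1.61 Å long (bond order 0.89), O9-C5 is 1.49 Å long (0.91). The point at 97% of that stretch is not the path's end: its energy stands 6.4 kcal/mol above the minimum at the product end of the path. The step has a -13.7 kcal/mol reaction energy in electronic energy between the minima at the two ends of the path at B3LYP-D3(BJ)/def2-SVP in the gas phase.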